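The reaction as drawn, `CC(C)(C)[N:6]=[N+:7]=[N-:1].COC(=O)C[C:2]#[CH:5]>>COC(=O)C[c:2]1[n:6](C(C)(C)C)[n:7][n:1][cH:5]1`, carries a tert-butyl group on N6, the azide nitrogen at the far end from N1. As drawn, N7 bears the formal positive charge and N1 the formal negative charge. On the other partner, C5 is the alkyne carbon that bears hydrogen, and C2 bears a methylene group, which in turn carries the methyl ester. The step drawn here, read from left to right, is a 1,3-dipolar cycloaddition of an azide to an alkyne.

Two bonds form, N6-C2 and N1-C5. The substituted nitrogen is thus joined to the substituted carbon, and the tert-butyl group and the methylene group sit on neighbouring atoms of the product. That product contains a five-membered ring of C2, N6, N7, N1 and C5. At the saddle point, the reacting atoms form a ring of five atoms.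

The saddle point and the minima on both sides were optimised at B3LYP-D3(BJ)/def2-SVP, and every other level here is a single point on those geometries. How high is the barrier of this step, and how far does its value depend on the level? What follows concerns this one saddle point and gives no ruling on which level is right. The setting, unless another is named: electronic energy, B3LYP-D3(BJ)/def2-SVP, the gas phase, with a barrier measured from the separated molecules.

The shifts come before the barriers. Staying with the geometry's own level, at B3LYP-D3(BJ)/def2-SVP, in electronic energy, the D3(BJ) dispersion term lowers the barrier, counted from the separated molecules, by 8.1 kcal/mol. Turning to another functional on the same basis set, going from B3LYP-D3(BJ)/def2-SVP to PBE0-D3(BJ)/def2-SVP//B3LYP-D3(BJ)/def2-SVP, in electronic energy in the gas phase, moves the barrier, counted from the separated molecules, by 0.2 kcal/mol: the two values count as about the same. With a new basis set as well, going from B3LYP-D3(BJ)/def2-SVP to M06-2X/6-311+G(d,p)//B3LYP-D3(BJ)/def2-SVP, in electronic energy in the gas phase, raises the barrier, counted from the separated molecules, by 7.7 kcal/mol.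

Now the barriers themselves, in the same sequence of levels. The series opens with a barrier of 12.4 kcal/mol above the separated molecules, in electronic energy at B3LYP-D3(BJ)/def2-SVP in the gas phase. Next comes a barrier of 20.5 kcal/mol above the separated molecules, in electronic energy at B3LYP/def2-SVP//B3LYP-D3(BJ)/def2-SVP in the gas phase. The third entry is a barrier of 12.6 kcal/mol above the separated molecules, in electronic energy at PBE0-D3(BJ)/def2-SVP//B3LYP-D3(BJ)/def2-SVP in the gas phase. The series closes with a barrier of 20.1 kcal/mol above the separated molecules, in electronic energy at M06-2X/6-311+G(d,p)//B3LYP-D3(BJ)/def2-SVP in the gas phase.

What of the other end of the path, where the five-membered ring stands complete? The calculation assigns the step a -73.3 kcal/mol reaction energy between the separate, relaxed molecules of the two sides, in electronic energy at B3LYP-D3(BJ)/def2-SVP in the gas phase. Next comes a -64.4 kcal/mol reaction energy between the separate, relaxed molecules of the two sides, in electronic energy at B3LYP/def2-SVP//B3LYP-D3(BJ)/def2-SVP in the gas phase. The remaining two levels give a -82.2 kcal/mol reaction energy between the separate, relaxed molecules of the two sides, in electronic energy at PBE0-D3(BJ)/def2-SVP//B3LYP-D3(BJ)/def2-SVP in the gas phase and a -71.6 kcal/mol reaction energy between the separate, relaxed molecules of the two sides, in electronic energy at M06-2X/6-311+G(d,p)//B3LYP-D3(BJ)/def2-SVP in the gas phase.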